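Student: Take this step, `C[C@@H:3]1[CH:6]=[C:4](c2ccccn2)[CH2:7][C:5]1=[O:8]>>C/[CH:3]=[CH:6]\[C:4](c1ccccn1)=[CH2:7].[C-:5]#[O+:8]`: how high is its barrier, and what does its transition state look like?

Tutor: The forecaster reasoned that the ring would shed its carbonyl carbon and oxygen in one motion, with both bonds to that carbon stretching in a single saddle point. Let us read the drawing slowly. The reactant holds a five-membered ring. Going round it we meet C3, C6, C4, C7 and C5. C3 carries a methyl group, C4 carries a pyridine ring, C7 is a methylene, and C5 carries O8 as a carbonyl. C6 and C4 share the double bond of the ring. On the way to the products, C3-C5 and C7-C5 break, C3-C6 rises to a double bond, C4-C7 rises to a double bond, C5-O8 rises to a triple bond, and C6-C4 drops to a single bond. C5 leaves with O8 as a separate molecule. As drawn, from left to right, this step is a cheletropic loss of carbon monoxide from a cyclic ketone to a diene.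

How costly should that be? The forecaster judged that breaking two carbon-carbon single bonds at once would be expensive. It reasoned that the pyridine ring on C4 should conjugate with the new diene, and that this should ease the partly formed pi system. It thought that the methyl group on C3 should steady the orbital developing at that carbon. The forecaster inferred a figure for the barrier from that balance.

What about the two bonds that break? The forecaster expected them to stretch unequally. It argued that the methyl group should help C3 support that developing orbital, and that C3-C5 should also be slightly weaker. The forecaster concluded that C3-C5 should be the longer bond at the saddle point and that C7-C5 should be the shorter. Last, the shape of the path. The forecaster judged that the electronic reorganisation should place the transition state in the centre of the path.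

Now we turn to the calculation. Unless something else is named, an energy here is a free energy (low modes after Grimme, 1 M) at ωB97M-V/def2-TZVP on geometries from B3LYP-D3(BJ)/def2-SVP in the gas phase, and a barrier is counted from the minimum at the reactant end of the path. Start with the height of the climb. On the geometries optimised at B3LYP-D3(BJ)/def2-SVP, the saddle point's and those of the minima on both sides, the barrier in free energy (low modes after Grimme, 1 M) above the minimum at the reactant end of the path in the gas phase comes to 54.2 kcal/mol at B3LYP-D3(BJ)/def2-SVP, 53.9 kcal/mol at B3LYP/6-31G(d), 55.1 kcal/mol at M06-2X/6-311+G(d,p), 55.2 kcal/mol at M06-2X/def2-TZVP and 57.5 kcal/mol at ωB97M-V/def2-TZVP. The blind forecast of 48.0 kcal/mol for the barrier in free energy (low modes after Grimme, 1 M) above the minimum at the reactant end of the path at ωB97M-V/def2-TZVP//B3LYP-D3(BJ)/def2-SVP in the gas phase lies 9.5 kcal/mol under the calculated value. For the step as a whole there is a reaction energy in free energy (low modes after Grimme, 1 M) between the minima at the two ends of the path at ωB97M-V/def2-TZVP//B3LYP-D3(BJ)/def2-SVP in the gas phase that comes to 21.0 kcal/mol.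

Does a continuum around the molecule change the height? Going from the gas phase to the SMD (solvation model based on density) continuum model of toluene at B3LYP-D3(BJ)/def2-SVP, in electronic energy, raises the barrier, counted from the reactant at its lowest located minimum, by 2.7 kcal/mol. Going from the gas phase to the SMD (solvation model based on density) continuum model of acetonitrile at B3LYP-D3(BJ)/def2-SVP, in electronic energy, raises the barrier, counted from the reactant at its lowest located minimum, by 3.6 kcal/mol.

Now the geometry. The optimised structure has C3-C5 measuring 1.54 Å at the reactant end of the path and C7-C5 measuring 1.53 Å. Next comes C3-C5 measuring 2.16 Å at the transition state. The forecast of 2.25 Å for C3-C5 is 0.09 Å longer than the calculated value and counts as a hit. For the other bond there is C7-C5 measuring 2.14 Å. The forecast of 2.05 Å for C7-C5 is 0.09 Å shorter than the calculated value and counts as a hit.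

Lengths tell only part of the story, and bond orders add the rest. The charges are IAO charges and the bond orders are of Wiberg's kind, in the IAO basis, at B3LYP-D3(BJ)/def2-SVP. Look at the bonds that must go: the calculation has a bond order of 0.36 for C3-C5 at the transition state and a bond order of 0.39 for C7-C5. In the new diene we find a bond order of 1.42 for C3-C6, a bond order of 1.38 for C4-C7 and a bond order of 1.36 for C6-C4. The carbonyl unit stands at a bond order of 2.26 for C5-O8. The departing carbon carries 0.39 e on C5 at the reactant end of the path and then 0.19 e on C5 at the transition state.

The path has a single stage, and along the path C3-C5 and C7-C5 change together. C3-C5 and C7-C5 are about equally far along at the transition state. How far have the bonds come? C3-C5 has covered 62% of the way to its product bond order at the transition state, and C7-C5 has covered 59% of the way to its product bond order. On average the two breaking bonds stand at 61% of their change in bond order. As for the position on the path, the blind forecast that the transition state would be central does not hold: the saddle point is late.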